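`C/[N:8]=[C:1](\O)[C:9](C)(C)[C:5]#N`

Student: In this cyano shift, what actually happens to the bonds on the way from one minimum to the other?

Start with the bonds that have to be made and broken. N8-C5 forms and C9-C5 breaks. That is the whole of what is drawn as made and lost, and everything else hangs on these two. The reactant is `C/[N:8]=[C:1](\O)[C:9](C)(C)[C:5]#N` and the product is `C[N:8]([C:5]#N)[C:1](O)=[C:9](C)C`. In the reactant, C5 is the carbon of the cyano group and it is attached to C9, the carbon that also bears two methyl groups. C9 is attached to C1, which carries the hydroxyl group and is doubly bonded to N8, the nitrogen with a methyl group. In the product the cyano group stands on N8. Two bonds of the chain change along with it. C9-C1 rises to a double bond. C1-N8 drops to a single bond. The atoms N8, C1, C9 and C5 are the ones that take part, and at the transition state the reacting atoms form a ring of four atoms.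

Now the open questions. How high is the barrier? Where on the path does the transition state lie? How far has each of the two bonds to C5 come when the top is reached? Does the path run in one piece?

Two conventions are needed for what comes next. On energies, unless something else is named, an energy here is an electronic energy at B3LYP-D3(BJ)/def2-SVP in the gas phase, and a barrier is counted from the minimum at the reactant end of the path. On the bonds, by bond order is meant the Wiberg bond order in the IAO basis.

Let us walk along the path and keep our eyes on C5 and its two neighbours, N8 and C9. In the calculation, at 26% of the stretch of the path in which the bonds change the electronic energy at B3LYP-D3(BJ)/def2-SVP in the gas phase is 45.0 kcal/mol above the minimum at the reactant end of the path, with N8-C5 at 1.83 Å (bond order 0.31), C9-C5 at 1.58 Å (0.92).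

Next, ask where each of the two bonds passes the midpoint of its own change. For the new bond, N8-C5 reaches half of its change at 43% of the stretch of the path in which the bonds change. For the old one, C9-C5 reaches half of its change at 61% of that stretch.

Then comes the top. On its location, the transition state lies at 63% of that stretch, and judged by how far the bond changes have come, the transition state is late. Look at the two bonds to C5 there: at the transition state, C9-C5 is less advanced than N8-C5. As for the form of the profile, the path runs in one stage.

How high is the top? The path's own level yields a barrier in electronic energy above the minimum at the reactant end of the path at B3LYP-D3(BJ)/def2-SVP in the gas phase that comes to 63.1 kcal/mol. A single-point energy on the same geometries gives a barrier in electronic energy above the minimum at the reactant end of the path at ωB97M-V/def2-TZVP//B3LYP-D3(BJ)/def2-SVP in the gas phase that comes to 68.3 kcal/mol.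

Finally, look at the product side and see where C5 stands relative to N8 and C9 near the end of the stretch: at 96% of the stretch of the path in which the bonds change the electronic energy at B3LYP-D3(BJ)/def2-SVP in the gas phase is 49.5 kcal/mol above the minimum at the reactant end of the path, with N8-C5 at 1.36 Å (bond order 1.12), C9-C5 at 2.35 Å (0.08).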